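Trust nothing yet; start at the reactant end, with what is drawn. The step reads `CC[C:8]#[N+:1][CH2-:5].C/[CH:4]=[CH:7]\C=O>>CC[C:8]1=[N:1][CH2:5][C@@H:4](C)[C@H:7]1C=O`. Its left side has two molecules. In `[CH2-:5][N+:1]#[C:8]CC`, C8 carries an ethyl group and a triple bond to N1, N1 bears the formal positive charge, and the methylene end C5 bears the formal negative charge. In `C/[CH:4]=[CH:7]\C=O`, a double bond joins C4 and C7, C4 carries a methyl group, and C7 carries the carbonyl group.

As drawn, from left to right, this step is a 1,3-dipolar cycloaddition of a nitrile ylide to an alkene.

The right side of the arrow shows a five-membered ring with a double bond inside it. Read the labels on that side with care. C8-C7 forms. C5-C4 forms. C7-C4 drops to a single bond, and C8-N1 drops from a triple to a double bond. The ring runs C8, N1, C5, C4, C7 and back to C8, and the ethyl, methyl and carbonyl groups stay on C8, C4 and C7.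

Two things need checking along the path: the distances and the energies. Charges are IAO charges and bond orders are Wiberg bond orders in the IAO basis. Unless something else is named, an energy here is an electronic energy at B3LYP-D3(BJ)/def2-SVP in the gas phase and a barrier is counted from the complex of the two partners.

How far apart are C8 and C7, and C5 and C4, near the start of the stretch? The point at 1% of the stretch of the path in which the bonds change has an electronic energy at B3LYP-D3(BJ)/def2-SVP in the gas phase of 3.3 kcal/mol above the complex of the two partners, with 2.80 Å for C8-C7 (bond order 0.03), 3.01 Å for C5-C4 (0.07).

Where does the transition state lie? 33% of the stretch of the path in which the bonds change lies before the transition state.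

What do C8-C7 and C5-C4 show at that place? The point at 33% of the stretch of the path in which the bonds change has an electronic energy at B3LYP-D3(BJ)/def2-SVP in the gas phase of 5.0 kcal/mol above the complex of the two partners, with 2.57 Å for C8-C7 (bond order 0.12), 2.49 Å for C5-C4 (0.24).

How high is the barrier, then? The calculation finds a barrier that comes to 5.0 kcal/mol above the complex of the two partners, in electronic energy at B3LYP-D3(BJ)/def2-SVP in the gas phase. Beside it stands a barrier that comes to 6.3 kcal/mol above the complex of the two partners, in electronic energy at ωB97M-V/def2-TZVP//B3LYP-D3(BJ)/def2-SVP in the gas phase.

The transition state is s-trans, with the oxygen of the carbonyl group on C7 on the side of its bond to C7 away from the double bond C7-C4.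

How far have the forming bonds come there, by bond order? The two forming bonds have made 19% of their change in bond order at the transition state, on average: by that measure (under 40% early, over 60% late) it is early; where it lies on the way, in per cent of the stretch, is another measure. Along the path the bonds change in one stage.

Now test C8-C7 and C5-C4 at the far side of the stretch: how short are they there? The point at 98% of the stretch of the path in which the bonds change has an electronic energy at B3LYP-D3(BJ)/def2-SVP in the gas phase of 46.8 kcal/mol below the complex of the two partners, with 1.73 Å for C8-C7 (bond order 0.84), 1.57 Å for C5-C4 (0.96). The point at 98% of that stretch is not the path's end: its energy stands 12.2 kcal/mol above the minimum at the product end of the path. The step has a reaction energy of -59.0 kcal/mol between the minima at the two ends of the path, in electronic energy at B3LYP-D3(BJ)/def2-SVP in the gas phase. For steps of this kind the more reliable ωB97M-V/def2-TZVP puts the reaction energy about 8 kcal/mol lower than B3LYP-D3(BJ)/def2-SVP does, which would make it about -67 kcal/mol for this step.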